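`[CH:1]#[N+:5][S-:6].COC[C:7](c1ncco1)=[O:4]`

Do C1-O4 and S6-C7 have to be made in `[CH:1]#[N+:5][S-:6].COC[C:7](c1ncco1)=[O:4]>>COC[C@:7]1(c2ncco2)[S:6][N:5]=[CH:1][O:4]1`, and what has to be broken for them?

The step drawn here, read from left to right, is a 1,3-dipolar cycloaddition of a nitrile sulfide to a carbonyl group.

Yes, C1-O4 and S6-C7 are both new bonds on the product side. The molecule on the left, `[CH:1]#[N+:5][S-:6]`, is a chain of three heavy atoms: C1 carries a single hydrogen and a triple bond to N5, N5 bears a formal plus charge, and S6 at the other end bears a formal minus charge. Its partner, `COC[C:7](=[O:4])c1ncco1`, is a ketone with O4 as the carbonyl oxygen and C7 as the carbonyl carbon. On C7 sit a methoxymethyl group and an oxazole ring, joined through the ring carbon between nitrogen and oxygen. The new bond C1-O4 joins the hydrogen-bearing end of the chain to the carbonyl oxygen, and the new bond S6-C7 joins the sulfur end to the carbonyl carbon. O4-C7 drops to a single bond. C1-N5 drops from a triple to a double bond. These two are changes of order, and no pair of atoms comes apart. The product, `COC[C@@:7]1(c2ncco2)[O:4][CH:1]=[N:5][S:6]1`, is one molecule with a five-membered ring of C1, O4, C7, S6 and N5. The formal charges on N5 and S6 are gone in it. C7 is now a stereocentre, drawn with one configuration.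

A reaction energy here is the product side's energy less the reactant side's, taken between the separate, relaxed molecules of the two sides; the level is B3LYP-D3(BJ)/def2-SVP in the gas phase, for geometries and harmonic frequencies too; in this class two molecules become one; free energies are for ideal gases at 298.15 K, each species at 1 atm. In electronic energy the reaction energy is -33.0 kcal/mol, in free energy -17.1 kcal/mol: this step's correction comes to +15.9 kcal/mol. Two molecules end as one, so free motion has turned into vibration: the entropy term alone comes to +13.2 kcal/mol; beside the entropy term stands +2.7 kcal/mol of zero-point energy and thermal enthalpy. Over all 22,021 computed steps in which two molecules become one, whatever their class, none larger than 28 non-hydrogen atoms, around a median of +18.1 kcal/mol, four in five of the corrections lie from +16.1 kcal/mol to +19.7 kcal/mol; where no class is known, add 18.1 kcal/mol to the electronic reaction energy and keep a margin of 2.0 kcal/mol. The margin is too narrow for some kinds of joining, though, whose correction is only about 15 kcal/mol. Among 63 counted steps of this class the median correction is +17.1 kcal/mol; +15.7 kcal/mol to +18.1 kcal/mol holds four in five; this step's own correction lies inside that range. The reaction energy in free energy of a further step of this class is estimated by its electronic reaction energy plus 17.1 kcal/mol, the margin being 1.4 kcal/mol, as far as that range reaches from the median; the margins told here describe the correction's spread, not the reaction energy's accuracy. For this step the count of molecules alone leads to -14.9 kcal/mol, the calculation to -17.1 kcal/mol: a gap of 2.2 kcal/mol, outside the count's margin of 2.0 kcal/mol. The class's rule on this step: -33.0 kcal/mol plus 17.1 kcal/mol gives -15.9 kcal/mol, 1.2 kcal/mol from the computed -17.1 kcal/mol, inside the class's margin of 1.4 kcal/mol; here the class's rule comes nearer. B3LYP-D3(BJ)/def2-SVP puts this step's electronic reaction energy too high: on the same geometries ωB97M-V/def2-TZVP gives -40.3 kcal/mol.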